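`O=[C:7]=[C:8](Cl)Cl.CC(C)([Si](C)(C)C)[C:5]#[CH:2]>>CC(C)([Si](C)(C)C)[C:5]1=[CH:2][C:7](=O)[C:8]1(Cl)Cl`

`O=[C:7]=[C:8](Cl)Cl.CC(C)(c1ccoc1)[C:5]#[CH:2]>>CC(C)(c1ccoc1)[C:5]1=[CH:2][C:7](=O)[C:8]1(Cl)Cl`

Read from left to right, both reactions drawn here are of one class: each is a [2+2] cycloaddition of a ketene with an alkyne to a cyclobutenone.

What stays the same in both reactions is the ketene, dichloroketene, and the reacting part of its partner. In the ketene, C7 carries the oxygen and is doubly bonded to C8, and C8 carries two chlorine atoms. The partner is in each case a terminal alkyne: C2 carries the hydrogen, and C5 carries a quaternary carbon with two methyl groups. Two bonds form in the trimethylsilyl member and in the 3-furyl member alike: C8-C5 and C7-C2. C8-C7, double in the ketene, drops to a single bond, and C2-C5, triple in the alkyne, is double in the product. The one group that is changed stands on the quaternary carbon. In the trimethylsilyl member it is a silicon atom bearing three methyl groups. In the 3-furyl member it is a five-membered ring of four carbons and one oxygen, attached through a ring carbon that is not bonded to the oxygen. This group sits on neither C5 nor C2. C5 gains a bond; the quaternary carbon next to it gains none, and the group stands on that carbon, two bonds from C5. Each product is a four-membered ring of C5, C2, C7 and C8, with the oxygen on C7, both chlorine atoms on C8 and the quaternary carbon on C5.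

All barriers here are electronic energies in the gas phase; a gap is called only where it is larger than 1.0 kcal/mol; no structure is optimised anew for either level: the geometries are those of B3LYP-D3(BJ)/def2-SVP; the zero of both barriers is the separated molecules.

At B3LYP/def2-SVP one finds a barrier of 11.7 kcal/mol for the trimethylsilyl member and of 17.2 kcal/mol for the 3-furyl member: the trimethylsilyl member has the lower barrier, by 5.5 kcal/mol.

At B3LYP-D3(BJ)/def2-SVP the barrier is 3.5 kcal/mol for the trimethylsilyl member and 6.3 kcal/mol for the 3-furyl member; between the two lies a gap of 2.8 kcal/mol, the trimethylsilyl member being the lower.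

The barriers move by -8.2 kcal/mol for the trimethylsilyl member and by -10.9 kcal/mol for the 3-furyl member between B3LYP/def2-SVP and B3LYP-D3(BJ)/def2-SVP; taken as the 3-furyl member's barrier less the trimethylsilyl member's, the gap is +5.5 kcal/mol at B3LYP/def2-SVP and +2.8 kcal/mol at B3LYP-D3(BJ)/def2-SVP, a move of 2.7 kcal/mol.

Taking the counted pairs of the class together, 73 pairs of 68 reactions, the median size of a barrier's move is 6.0 kcal/mol, that of a gap's move 1.2 kcal/mol; 2.2 kcal/mol or less is the move of eight gaps in ten; of the 57 pairs with a called gap at B3LYP/def2-SVP the order is the same at B3LYP-D3(BJ)/def2-SVP for 55, the other way round for none and too close to call for 2; the class's count takes in this pair too.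

Where a further pair of the class comes in, the gap at B3LYP-D3(BJ)/def2-SVP is estimated as the gap at B3LYP/def2-SVP, plus or minus 2.2 kcal/mol in eight cases of ten; against a gap's 1.2 kcal/mol, a barrier's own median move is 6.0 kcal/mol: twice as much or more; the 2.2 kcal/mol comes from the spread of the gaps' moves and says nothing of the error of either level.

Worked on this pair: a move of 2.7 kcal/mol, beyond the allowance of 2.2 kcal/mol; the trimethylsilyl member has the lower barrier at B3LYP/def2-SVP and at B3LYP-D3(BJ)/def2-SVP alike: the order holds.

How often such an estimate holds was counted on some computed cases of the class; for further cases it may hold less often.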